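The one bond that has to break in `COc1ccc([C:2]2=[CH:6][S:1][C@@H:4]2C)cc1>>COc1ccc(/[C:2]([CH:6]=[S:1])=[CH:4]\C)cc1` is S1-C4. The remaining changes lie in bonds already present: S1-C6 rises to a double bond, C2-C4 rises to a double bond, and C6-C2 drops to a single bond. As drawn, from left to right, this step is a four-electron ring opening of a 2H-thiete.

The reactant is a four-membered ring holding one sulfur atom. C2 bears the para-methoxyphenyl group, C4 bears a methyl group and a hydrogen, and C6 bears a hydrogen. Three questions are open: how long is S1-C4 at the saddle point, how far have the drawn changes gone there, and which end of S1-C4 takes up electrons as the ring opens?

The optimised reactant has S1-C4 at 1.89 Å at the reactant end of the path, and the saddle point has S1-C4 at 2.47 Å at the transition state. In what follows, by bond order is meant the Wiberg bond order in the IAO basis, by charge the IAO charge, at B3LYP-D3(BJ)/def2-SVP. At this geometry the calculation finds a bond order of 0.56 for S1-C4 at the transition state, and S1-C4 has made 49% of its change in bond order. The three bonds around it stand at a bond order of 1.40 for S1-C6, a bond order of 1.24 for C2-C4 and a bond order of 1.50 for C6-C2. The saddle point is central.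

Now the two ends of the breaking bond. Sulfur carries a charge of 0.10 e on S1 at the reactant end of the path and a charge of -0.08 e on S1 at the transition state. Its carbon partner carries a charge of -0.13 e on C4 at the reactant end of the path and a charge of -0.02 e on C4 at the transition state.

Does anything lie between reactant and product? The path has a single stage. How high is the climb? For this question, what follows is electronic energy at M06-2X/def2-TZVP on geometries from B3LYP-D3(BJ)/def2-SVP in the gas phase, with each barrier counted from the minimum at the reactant end of the path, wherever nothing else is named. The calculation arrives at a 27.8 kcal/mol barrier above the minimum at the reactant end of the path, in electronic energy at M06-2X/def2-TZVP//B3LYP-D3(BJ)/def2-SVP in the gas phase.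

What does a continuum medium do to the climb? Going from the gas phase to the SMD (solvation model based on density) continuum model of acetonitrile at B3LYP-D3(BJ)/def2-SVP, in electronic energy, lowers the barrier, counted from the reactant at its lowest located minimum, by 1.2 kcal/mol.

Where does the step end? The open-chain structure `C/C=C(/C=S)c1ccc(OC)cc1` stands at the close of the path, with a reaction energy of 1.0 kcal/mol between the minima at the two ends of the path, in electronic energy at M06-2X/def2-TZVP//B3LYP-D3(BJ)/def2-SVP in the gas phase.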